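How high is the barrier of this step? Turn to the drawing, and read it with me.

`Cc1c([C:2](CSc2nc[nH]n2)=[O:5])[n+]([O-])c2ccccc2[n+]1[O-].[RuH2:4]<-1<-2(<-[P](CC[NH:6]2CC[P]1(C)C)(C)C)<-[C-]#[O+]>>Cc1c([C@@H:2](CSc2nc[nH]n2)[O-:5])[n+]([O-])c2ccccc2[n+]1[O-].[RuH+:4]<-1<-2(<-[C-]#[O+])<-[P](C)(C)CC[NH:6]1CC[P]2(C)C`

In kind, the step is a hydride transfer from ruthenium to a carbonyl carbon, which gives an ion pair. In the drawing C2-H4 forms while Ru4-H4 breaks. Behind both energies and geometries stands OrbMol v2, which is a neural network potential. In the drawing an arrow marks a bond for which the ligand gives both electrons. The two drawn molecules form a single complex at the start. What sits on the metal? In the starting complex Ru4 bears carbon monoxide and an amine pincer with two dimethylphosphino arms. You also find two hydrides on Ru4, H4 among them, and the amine nitrogen N6 holds H6. The other molecule is a ketone: C2 bears O5, a fused ring system with two nitrogen oxide groups, and a side arm that runs through sulfur to a nitrogen-rich ring.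

The forecaster saw the drawing, the kind of step, the method and a note on the starting form, but no number. The forecaster judged the hydride on Ru4 strongly activated, with the phosphino arms and the amine feeding the metal and carbon monoxide mainly keeping the cation left behind tolerable, though it was probably mistaken about carbon monoxide, a π acceptor that stabilises the neutral dihydride more than the cation. It reasoned that C2, a very electrophilic ketone carbon on a ring drained by two nitrogen oxide groups, would accept the hydride readily and pass the charge arriving on O5 inductively into that ring. It expected H6 to stay on N6 and aim at O5, with a hydrogen bond growing during the transfer and stabilising both the saddle point and the product. It allowed that the proton on the ring at the end of the side arm might add further help. It reasoned that charge separation in the gas phase normally costs a lot, yet judged that a tight contact pair would escape most of that cost, and it expected a roughly thermoneutral step, slightly downhill. It judged the barrier modest, the start being a hydrogen-bonded minimum with little to lose, and it expected an early-to-central saddle point.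

Now take the moving hydrogen. C2-H4 stands at 1.78 Å at the saddle point. For C2-H4 in the transition structure the forecast stood at 1.62 Å, 0.16 Å too short. At the transition state Ru4-H4 measures 1.74 Å. For Ru4-H4 at the saddle point the guess stood at 1.83 Å, 0.09 Å too long. And H6? N6-H6 is 1.03 Å in the transition structure, and O5···H6 is 1.87 Å at the saddle point. O5-C2 stands at 1.24 Å in the transition structure. Ru4-N6 comes to 2.18 Å at the transition state. The angle Ru4-H4-C2 is 146° at the saddle, and at the transition state the angle N6-H6-O5 comes to 155°. No bond lengths are given for the start and the end, as too few were checked.

OrbMol v2 approximates ωB97M-V/def2-TZVPD, and a small network taught at that level on similar steps corrected the electronic energies. Zero-point energy is missing from the electronic energies, and a hydrogen moves in this step. Barriers are counted from the starting form, in gas-phase electronic energy. The step needs a climb of 1.6 kcal/mol to the saddle point. A single conformer and arrangement of the partners was followed, and a lower one is not ruled out. The guess of 9.0 kcal/mol for the barrier was 7.4 kcal/mol too high. Counted from the start, the final form is 9.8 kcal/mol lower. The guess of -2.0 kcal/mol for end minus start proved 7.8 kcal/mol too high. From the end you face an activation barrier of 11.4 kcal/mol for the way back. In one direction, forward or back, the barrier is near the error of the method. Where does the step leave the partners? At the end H6 is still on N6 and holds O5, and the two ions lie together as a pair. At the end H4 still bridges to Ru4, although the drawing gives no bond. The earlier and later steps of the cycle were left out.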